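In `CC[C@:8]12[CH:10]=[CH:1][C@H:9]([CH2:2][CH2:7]1)[C:11](C#N)=[C:6]2C#N`, the bridgehead C8 carries an ethyl group and the bridgehead C9 a hydrogen. C6, bonded to C8, and C11, bonded to C9, each bear a cyano group and share a double bond. C10, on C8, and C1, on C9, share the other double bond. The saturated bridge runs from C8 through C7 and C2 to C9. The step as drawn is `CC[C@:8]12[CH:10]=[CH:1][C@H:9]([CH2:2][CH2:7]1)[C:11](C#N)=[C:6]2C#N>>CC[c:8]1[cH:10][cH:1][cH:9][c:11](C#N)[c:6]1C#N.[CH2:2]=[CH2:7]`. As drawn, from left to right, this step is a retro-Diels-Alder loss of an alkene from a bicyclooctadiene to an arene. Two bonds break, C8-C7 and C9-C2. The atoms C2 and C7 leave as the alkene, and the six carbons C8, C10, C1, C9, C11 and C6 remain as the ring of the arene.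

From the structures alone, the forecaster reasoned that the two breaking bonds were not equivalent. It reasoned that a stretched C8-C7 would put partial radical or cationic character on a C8 stabilised by the ethyl group and by conjugation toward C6. A stretched C9-C2 was thought to give a less stabilised centre. The forecaster concluded that C8-C7 would change before C9-C2. It expected a path in one stage through a single saddle with no intermediate. The forecaster argued that the barrier would come from two sigma bonds having to stretch before the ring regained its stabilisation. It reasoned that the cyano groups and the substitution at C8 would lower that barrier somewhat. The forecaster pictured both bonds already stretched at the transition state, and it judged that transition state central.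

The calculation follows the step from the reactant end. Unless something else is named, an energy here is an electronic energy at B3LYP-D3(BJ)/def2-SVP in the gas phase, and a barrier is counted from the minimum at the reactant end of the path. The bond orders are of Wiberg's kind, in the IAO basis and the charges are IAO charges.

Where does the transition state lie? The transition state lies at 44% of the stretch of the path in which the bonds change. The blind forecast that the transition state would be central holds: judged by how far the bond changes have come at the transition state, 51% on average (under 40% early, over 60% late), the transition state is central; the per cent of the stretch says where it lies on the way, which is another measure.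

The calculation finds a barrier in electronic energy above the minimum at the reactant end of the path at ωB97M-V/def2-TZVP//B3LYP-D3(BJ)/def2-SVP in the gas phase that comes to 34.6 kcal/mol. Beside it stands a barrier in electronic energy above the minimum at the reactant end of the path at B3LYP-D3(BJ)/def2-SVP in the gas phase that comes to 28.3 kcal/mol. The blind forecast of 36.0 kcal/mol for the barrier in electronic energy above the minimum at the reactant end of the path at B3LYP-D3(BJ)/def2-SVP in the gas phase came out 7.7 kcal/mol too high.

For the course of the bond changes, the blind forecast that the path would run in one stage holds: along the path the bonds change in one stage. Do C8-C7 and C9-C2 change one after the other? C8-C7 reaches half of its change at 42% of the stretch of the path in which the bonds change, and C9-C2 reaches half of its change at 44% of that stretch. At the transition state, C8-C7 and C9-C2 are about equally far along. The blind forecast that C8-C7 would change before C9-C2 along the path stays open: the calculation does not settle it.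

Look now at C8-C7 and C9-C2 beyond the saddle: 51% into the stretch of the path in which the bonds change, the electronic energy at B3LYP-D3(BJ)/def2-SVP in the gas phase stands at 27.5 kcal/mol above the minimum at the reactant end of the path; C8-C7 is 2.20 Å long (bond order 0.35), C9-C2 is 2.16 Å long (0.37). For the same two bonds, C8-C7 and C9-C2, the path then shows this: 97% into that stretch the energy stands at 9.8 kcal/mol; C8-C7 is 2.59 Å long (bond order 0.06), C9-C2 is 2.62 Å long (0.06). The point at 97% of that stretch is not the path's end: its energy stands 13.4 kcal/mol above the minimum at the product end of the path. The calculation gives a reaction energy of -3.6 kcal/mol in electronic energy between the minima at the two ends of the path at B3LYP-D3(BJ)/def2-SVP in the gas phase.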